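How high is the barrier of `C/[C:7](C1CC1)=[S+:8]\[O-:1].COC(=O)[CH:9]=[CH2:5]>>COC(=O)[C@H:9]1[C@@:7](C)(C2CC2)[S:8][O:1][CH2:5]1`, and how far does that number differ from level to level?

Two bonds have to be made, C7-C9 and O1-C5. In the same step C7-S8 drops to a single bond and C9-C5 drops to a single bond. The drawn structures show where these atoms stand. C7 carries a methyl group and a cyclopropyl group and is doubly bonded to S8, which bears the positive formal charge, while O1 bears the negative one. On the other molecule, C9 carries the ester group and C5 is the methylene end. C7 ends up joined to C9 and O1 ends up joined to C5, so a five-membered ring closes, made up of C7, S8, O1, C5 and C9.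

As drawn, from left to right, this step is a 1,3-dipolar cycloaddition of a sulfine (a thiocarbonyl oxide) to an alkene.

At the saddle point the reacting atoms form a ring of five atoms, and its shape is endo, with the ester carbonyl group s-cis to the reacting double bond beside it. This saddle point was located, along with the minima on both sides, at B3LYP-D3(BJ)/def2-SVP in the gas phase. Every other level is a single point on those optimised structures. What barrier does the geometry's own level give? What does each of the other levels give? And how large is the gap between each of them and the geometry's own value?

Unless something else is named, an energy here is an electronic energy at B3LYP-D3(BJ)/def2-SVP in the gas phase, and a barrier is counted from the separated molecules. The optimised structures carry a barrier of 6.2 kcal/mol in electronic energy above the separated molecules at B3LYP-D3(BJ)/def2-SVP in the gas phase. The first single point yields a barrier of 17.9 kcal/mol in electronic energy above the separated molecules at B3LYP/def2-SVP//B3LYP-D3(BJ)/def2-SVP in the gas phase. The next two levels share one functional and differ in basis set. The first of this pair yields a barrier of 8.5 kcal/mol in electronic energy above the separated molecules at M06-2X/6-31G(d)//B3LYP-D3(BJ)/def2-SVP in the gas phase. The second of the pair delivers a barrier of 11.2 kcal/mol in electronic energy above the separated molecules at M06-2X/6-311+G(d,p)//B3LYP-D3(BJ)/def2-SVP in the gas phase. Two levels remain, each with a functional of its own. One of them delivers a barrier of 11.7 kcal/mol in electronic energy above the separated molecules at ωB97X-D/def2-SVP//B3LYP-D3(BJ)/def2-SVP in the gas phase. The final one in the series gives a barrier of 17.8 kcal/mol in electronic energy above the separated molecules at ωB97M-V/def2-TZVP//B3LYP-D3(BJ)/def2-SVP in the gas phase.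

Now the reaction energies, in the same order of levels. The geometry's own level yields a reaction energy in electronic energy between the separate, relaxed molecules of the two sides at B3LYP-D3(BJ)/def2-SVP in the gas phase that comes to -37.5 kcal/mol. The first single point gives a reaction energy in electronic energy between the separate, relaxed molecules of the two sides at B3LYP/def2-SVP//B3LYP-D3(BJ)/def2-SVP in the gas phase that comes to -27.1 kcal/mol. The pair with the shared functional brings a reaction energy in electronic energy between the separate, relaxed molecules of the two sides at M06-2X/6-31G(d)//B3LYP-D3(BJ)/def2-SVP in the gas phase that comes to -45.6 kcal/mol. Its second member brings a reaction energy in electronic energy between the separate, relaxed molecules of the two sides at M06-2X/6-311+G(d,p)//B3LYP-D3(BJ)/def2-SVP in the gas phase that comes to -40.5 kcal/mol. The remaining two levels supply a reaction energy in electronic energy between the separate, relaxed molecules of the two sides at ωB97X-D/def2-SVP//B3LYP-D3(BJ)/def2-SVP in the gas phase that comes to -43.5 kcal/mol. The final one supplies a reaction energy in electronic energy between the separate, relaxed molecules of the two sides at ωB97M-V/def2-TZVP//B3LYP-D3(BJ)/def2-SVP in the gas phase that comes to -30.1 kcal/mol.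

What is left is the gap in the barrier between each single point and the geometry's own level, taken one level at a time. For the first single point, set against B3LYP-D3(BJ)/def2-SVP, B3LYP/def2-SVP//B3LYP-D3(BJ)/def2-SVP raises the barrier, counted from the separated molecules, by 11.8 kcal/mol, both in electronic energy in the gas phase. Within the pair that shares one functional, set against B3LYP-D3(BJ)/def2-SVP, M06-2X/6-31G(d)//B3LYP-D3(BJ)/def2-SVP raises the barrier, counted from the separated molecules, by 2.3 kcal/mol, both in electronic energy in the gas phase. For the second of that pair, set against B3LYP-D3(BJ)/def2-SVP, M06-2X/6-311+G(d,p)//B3LYP-D3(BJ)/def2-SVP raises the barrier, counted from the separated molecules, by 5.0 kcal/mol, both in electronic energy in the gas phase. Of the remaining two, set against B3LYP-D3(BJ)/def2-SVP, ωB97X-D/def2-SVP//B3LYP-D3(BJ)/def2-SVP raises the barrier, counted from the separated molecules, by 5.5 kcal/mol, both in electronic energy in the gas phase. Finally, set against B3LYP-D3(BJ)/def2-SVP, ωB97M-V/def2-TZVP//B3LYP-D3(BJ)/def2-SVP raises the barrier, counted from the separated molecules, by 11.6 kcal/mol, both in electronic energy in the gas phase.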